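The first partner, `C[c:11]1[n:2][n:1][cH:6][n:10][n:8]1`, is a six-membered ring of four nitrogen atoms and two carbon atoms. Its ring carbon C11 carries a methyl group, and its ring carbon C6 carries a hydrogen. The second partner, `CN(C)/[CH:4]=[CH:7]/C#N`, has a carbon-carbon double bond between C4, which carries a dimethylamino group, and C7, which carries a cyano group. The reaction as drawn is `C[c:11]1[n:2][n:1][cH:6][n:10][n:8]1.CN(C)/[CH:4]=[CH:7]/C#N>>CN(C)[C@H:4]1[C@@H:6]2[N:1]=[N:2][C@@:11](C)([N:8]=[N:10]2)[C@@H:7]1C#N`. As drawn, from left to right, this step is a Diels-Alder reaction of an azine with an alkene. Two new bonds form, C11-C7 and C6-C4, and C7-C4 drops to a single bond. In the ring, N2-N1 and N8-N10 rise to double bonds, while C11-N2, C11-N8, N1-C6 and N10-C6 drop to single bonds.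

From these structures the forecaster reasoned that the ring would be very electron-poor and the alkene strongly electron-rich. Electrons should flow from the alkene into the empty orbital of the ring, and that pairing should keep the barrier low. The forecaster expected a small upward nudge on the barrier from the methyl group on C11. For the energy of the step, the forecaster reasoned that two pi bonds would be traded for two sigma bonds. It thought that the weak stabilization of the ring and the conjugation of the alkene would be lost at some cost. The forecaster concluded that the step should run clearly downhill.

The height of a barrier depends on the point from which it is counted. Unless something else is named, barriers are counted from the separated molecules and given in electronic energy, in the gas phase, at ωB97M-V/def2-TZVP//B3LYP-D3(BJ)/def2-SVP. The calculation gives a barrier of 18.2 kcal/mol above the separated molecules, in electronic energy at ωB97M-V/def2-TZVP//B3LYP-D3(BJ)/def2-SVP in the gas phase. For the height of this climb, the blind forecast of 13.0 kcal/mol for the barrier in electronic energy above the separated molecules at ωB97M-V/def2-TZVP//B3LYP-D3(BJ)/def2-SVP in the gas phase lies 5.2 kcal/mol under the calculated value. The two molecules also form a complex, a minimum at the reactant end of the path. Starting from that minimum, the count yields a barrier of 25.4 kcal/mol above the complex of the two partners, in electronic energy at ωB97M-V/def2-TZVP//B3LYP-D3(BJ)/def2-SVP in the gas phase.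

The two zeros can also be compared at the level that supplied the geometries. Counted from the complex of the two partners the barrier in electronic energy at B3LYP-D3(BJ)/def2-SVP in the gas phase is 10.0 kcal/mol higher than counted from the separated molecules. One caution: in a basis of this size each partner borrows the other's basis functions once the two are close, which lowers the complex and the transition state by a few kcal/mol against the separated molecules (basis-set superposition).

The next thing to vary is the method applied to the same structures. Keeping the structures of the saddle point and of the minima on both sides as B3LYP-D3(BJ)/def2-SVP gave them, the barrier in electronic energy above the separated molecules in the gas phase is 14.2 kcal/mol at B3LYP-D3(BJ)/def2-SVP, 18.6 kcal/mol at M06-2X/def2-TZVP, 14.2 kcal/mol at PBE0-D3(BJ)/def2-TZVP and 18.2 kcal/mol at ωB97M-V/def2-TZVP. Each of the two other functionals can then be set against the values from the level that supplied the geometries. Going from B3LYP-D3(BJ)/def2-SVP to M06-2X/def2-TZVP//B3LYP-D3(BJ)/def2-SVP, in electronic energy in the gas phase, raises the barrier, counted from the separated molecules, by 4.4 kcal/mol. Going from B3LYP-D3(BJ)/def2-SVP to PBE0-D3(BJ)/def2-TZVP//B3LYP-D3(BJ)/def2-SVP, in electronic energy in the gas phase, moves the barrier, counted from the separated molecules, by 0.0 kcal/mol: the two values count as about the same.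

What remains is where the step leads. The step has a reaction energy of -10.1 kcal/mol between the separate, relaxed molecules of the two sides, in electronic energy at ωB97M-V/def2-TZVP//B3LYP-D3(BJ)/def2-SVP in the gas phase. The blind forecast of -27.0 kcal/mol for the reaction energy in electronic energy between the separate, relaxed molecules of the two sides at ωB97M-V/def2-TZVP//B3LYP-D3(BJ)/def2-SVP in the gas phase lies 16.9 kcal/mol under the calculated value. The path has a reaction energy of -2.8 kcal/mol between the minima at the two ends of the path, in electronic energy at ωB97M-V/def2-TZVP//B3LYP-D3(BJ)/def2-SVP in the gas phase. The path shows a reaction energy of 5.4 kcal/mol between the minima at the two ends of the path, in electronic energy at B3LYP-D3(BJ)/def2-SVP in the gas phase.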